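`Cl/[CH:9]=[CH:7]/[CH:8]=[CH2:5].FC(F)[CH:2]=[O:1]`

Six atoms make up the ring in which the bonds change: C9, C7, C8 and C5 from the diene `Cl/[CH:9]=[CH:7]/[CH:8]=[CH2:5]`, and C2 and O1 from the aldehyde `FC(F)[CH:2]=[O:1]`. C9 carries the chlorine, C5 is the methylene end of the diene, and C2 carries the difluoromethyl group. For anyone planning this ring closure, the trouble is plain from the drawing: the aldehyde can join the diene two ways round. One way, drawn here for the exo ortho path as `Cl/[CH:9]=[CH:7]/[CH:8]=[CH2:5].FC(F)[CH:2]=[O:1]>>FC(F)[C@@H:2]1[C@@H:9](Cl)[CH:7]=[CH:8][CH2:5][O:1]1`, makes C9-C2 and C5-O1. The other way, drawn for the endo meta path as `Cl/[CH:9]=[CH:7]/[CH:8]=[CH2:5].FC(F)[CH:2]=[O:1]>>FC(F)[C@@H:2]1[CH2:5][CH:8]=[CH:7][C@H:9](Cl)[O:1]1`, makes C5-C2 and C9-O1. Either way, C7-C8 rises to a double bond and C9-C7, C8-C5 and C2-O1 drop to single bonds. Each way round comes in an exo and an endo form, named for the difluoromethyl group, and that gives four paths from one pair of starting molecules.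

The ortho pairing leads to `FC(F)[C@H:2]1[O:1][CH2:5][CH:8]=[CH:7][C@@H:9]1Cl` on the exo path and `FC(F)[C@@H:2]1[O:1][CH2:5][CH:8]=[CH:7][C@@H:9]1Cl` on the endo path. These are six-membered rings in which the carbon bearing chlorine is bonded to the carbon bearing the difluoromethyl group, and the ring oxygen is bonded to C5. The meta pairing leads to `FC(F)[C@@H:2]1[CH2:5][CH:8]=[CH:7][C@H:9](Cl)[O:1]1` on the endo path and `FC(F)[C@@H:2]1[CH2:5][CH:8]=[CH:7][C@@H:9](Cl)[O:1]1` on the exo path. There the carbon bearing chlorine is bonded to the ring oxygen, and C5 is bonded to C2. As drawn, the two ortho products differ at C2 and the two meta products at C9.

Bond orders are Wiberg bond orders in the IAO basis, at B3LYP-D3(BJ)/def2-SVP. Three questions are open. How far has each new bond come at each transition state? How high is each barrier? Do the reaction energies go along with those barriers?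

Take the ortho pairing to begin with. The optimised saddle point of the exo form has 2.13 Å for C9-C2 and 2.01 Å for C5-O1 at the transition state of the exo ortho path. In bond order, C9-C2 stands at 41% of its change in bond order, and C5-O1 stands at 37% of its change in bond order. The endo form makes C9-C2 and C5-O1 too, and its saddle point has 2.06 Å for C9-C2 and 2.04 Å for C5-O1 at the transition state of the endo ortho path. Here C9-C2 stands at 46% of its change in bond order, and C5-O1 stands at 35% of its change in bond order.

Now the meta pairing, with its two different bonds. The endo form has 1.94 Å for C5-C2 and 2.20 Å for C9-O1 at the transition state of the endo meta path. Its bond orders tell that C5-C2 stands at 50% of its change in bond order, and C9-O1 stands at 23% of its change in bond order. The exo form has 2.02 Å for C5-C2 and 2.12 Å for C9-O1 at the transition state of the exo meta path. For this one, C5-C2 stands at 47% of its change in bond order, and C9-O1 stands at 27% of its change in bond order.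

Energies come next. The setting, unless another is named: electronic energy, ωB97M-V/def2-TZVP//B3LYP-D3(BJ)/def2-SVP, the gas phase, with a barrier measured from the separated molecules. How high is each barrier? In rising order of the barrier in electronic energy above the separated molecules at ωB97M-V/def2-TZVP//B3LYP-D3(BJ)/def2-SVP in the gas phase: the endo meta path, 17.9 kcal/mol, and the exo meta path, 18.7 kcal/mol, about the same; the endo ortho path, 22.9 kcal/mol, and the exo ortho path, 23.0 kcal/mol, about the same.

How do the two meta forms stand against each other? The barrier in electronic energy above the separated molecules at ωB97M-V/def2-TZVP//B3LYP-D3(BJ)/def2-SVP in the gas phase of the exo meta path and that of the endo meta path lie 0.8 kcal/mol apart, which counts as about the same. The endo meta path and the exo meta path lie too close to name a winner. Now across the fork, with the endo meta path as the yardstick: the barrier in electronic energy above the separated molecules at ωB97M-V/def2-TZVP//B3LYP-D3(BJ)/def2-SVP in the gas phase of the endo ortho path lies 5.0 kcal/mol above that of the endo meta path. The barrier in electronic energy above the separated molecules at ωB97M-V/def2-TZVP//B3LYP-D3(BJ)/def2-SVP in the gas phase of the exo ortho path lies 5.1 kcal/mol above that of the endo meta path.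

What sets the transition states apart? On the meta side, which new bond has come further? C5-C2 is further along than C9-O1 at the transition state of the endo meta path, and C5-C2 is further along than C9-O1 at the transition state of the exo meta path. And where does each transition state lie along its path? The transition state of the endo meta path is early, and the transition state of the exo meta path is early. On the ortho side, the transition state of the exo ortho path is early, while the transition state of the endo ortho path is central.

The method used for the geometries gives its own set of barriers, worth a look beside those above. The endo meta path has a barrier of 11.8 kcal/mol in electronic energy above the separated molecules at B3LYP-D3(BJ)/def2-SVP in the gas phase on the endo meta path. The exo meta path comes to a barrier of 12.4 kcal/mol in electronic energy above the separated molecules at B3LYP-D3(BJ)/def2-SVP in the gas phase on the exo meta path. The endo ortho path has a barrier of 15.9 kcal/mol in electronic energy above the separated molecules at B3LYP-D3(BJ)/def2-SVP in the gas phase on the endo ortho path. The exo ortho path comes to a barrier of 15.4 kcal/mol in electronic energy above the separated molecules at B3LYP-D3(BJ)/def2-SVP in the gas phase on the exo ortho path.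

Last come the products themselves. Here the calculation lists, in rising order of the reaction energy in electronic energy between the separate, relaxed molecules of the two sides at ωB97M-V/def2-TZVP//B3LYP-D3(BJ)/def2-SVP in the gas phase: the exo meta path, -38.5 kcal/mol; the endo meta path, -35.2 kcal/mol; the exo ortho path, -31.8 kcal/mol; the endo ortho path, -29.4 kcal/mol. Does the reaction energy go along with the barrier here?

Among the four paths, in every pair that differs in both, the lower barrier in electronic energy above the separated molecules at ωB97M-V/def2-TZVP//B3LYP-D3(BJ)/def2-SVP in the gas phase goes with the lower reaction energy between the separate, relaxed molecules of the two sides.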